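A: How high is the barrier when the two aryl rings of this molecule swing past each other?

B: Let us read the drawing first. `COc1c[c:3]([O:5]C)[c:10](-[c:7]2[cH:2]c(C3=Nc4c(C(C)(C)C)nn(CCO)c4C(=O)NC3)cc[c:4]2[O:8]C)[cH:9]c1`

A: C7-C10 joins two benzene rings. The ring of C10 carries a further methoxy group opposite the axis. The ring of C7 holds, one carbon beyond C2, the imine carbon of a lactam ring, and that lactam ring is fused to a pyrazole. The pyrazole bears a tert-butyl group on carbon and a hydroxyethyl chain on nitrogen, at the far end of the molecule.

B: No bond forms or breaks: this is a turn around the bond that joins two aromatic rings, through the plane.

A: The drawing leaves open how the rings sit at rest and what meets what during the passage. Where do the numbers come from?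

B: The structures and energies rest on OrbMol v2, which is a neural network potential.

A: What flanks the axis?

B: Of the four atoms beside the axis, C4 bears a methoxy group, C2 bears a hydrogen, C3 bears a methoxy group and C9 bears a hydrogen

A: Which of those atoms meet?

B: At the saddle point C4 faces C9 and C2 faces C3 The torsion C4-C7-C10-C3 measures 179° at the transition state

A: How far do the rings turn on the way?

B: In the form it leaves the angle between the two ring planes is about 55°, at the saddle point 1°, in the form it reaches about 55°

A: How near do the atoms come on each edge?

B: Where C4 passes C9, the nearest approach is O8···H9 at 1.94 Å On the edge where C2 faces C3, the closest contact at the transition state is H2···O5 at 1.91 Å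

A: Does the axis itself give way, or the angle beside it?

B: At the saddle point C7-C10 stands at 1.51 Å; it is 1.49 Å in the form it leaves and 1.49 Å in the form it reaches At the transition state the angle C2-C7-C10 comes to 121°; it is 120° in the form it leaves and 120° in the form it reaches

A: What was that calculation trained on?

B: The potential was fitted to ωB97M-V/def2-TZVPD.

A: Now the energies: what does the passage cost?

B: The measure is gas-phase electronic energy, from the first minimum.

B: The passage costs a 9.2 kcal/mol barrier.

B: The barrier comes from one initial conformer.

A: Do the two ends differ?

B: End minus start comes to 0.0 kcal/mol, and the two count as level

A: Did the search cover every way through?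

B: A second flat form, C4 beside C3, was left out.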